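`FC(F)(F)c1ccc([C:6]#[N+:9][N-:3][C:5](c2ccccc2)=[O:1])cc1`

Let us start at the left of the board. C6 carries a benzene ring with a trifluoromethyl group in the para position, and C6 is triple-bonded to N9, which bears the formal positive charge. Next along the chain, N3 bears the formal negative charge and is bonded to C5. C5 holds a phenyl ring and a double bond to O1. Here is the step as we draw it: `FC(F)(F)c1ccc([C:6]#[N+:9][N-:3][C:5](c2ccccc2)=[O:1])cc1>>FC(F)(F)c1ccc(-[c:6]2[o:1][c:5](-c3ccccc3)[n:3][n:9]2)cc1`. As drawn, from left to right, this step is a ring closure of an N-acyl nitrile imine to a 1,3,4-oxadiazole. The one new bond is C6-O1. In the drawing, C5-O1 drops to a single bond, C6-N9 drops to a double bond and N3-C5 rises to a double bond. The product has a five-membered ring.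

How high is the saddle point on the way to that ring? And when we say "the barrier", which number do we mean? We need a convention before we write anything down: what follows is electronic energy at ωB97M-V/def2-TZVP on geometries from B3LYP-D3(BJ)/def2-SVP in the gas phase wherever nothing else is named, with each barrier counted from the reactant at its lowest located minimum. On that footing, the calculation gives a 4.9 kcal/mol barrier in electronic energy above the reactant at its lowest located minimum at ωB97M-V/def2-TZVP//B3LYP-D3(BJ)/def2-SVP in the gas phase.

Now we walk through the other kinds of energy, one at a time. Zero-point energy is the vibrational energy that a molecule keeps even in its lowest state. With that term included, we write a 4.5 kcal/mol barrier in electronic energy with zero-point energy above the reactant at its lowest located minimum at ωB97M-V/def2-TZVP//B3LYP-D3(BJ)/def2-SVP in the gas phase. Going from electronic energy to electronic energy with zero-point energy at B3LYP-D3(BJ)/def2-SVP in the gas phase moves the barrier, counted from the reactant at its lowest located minimum, by 0.4 kcal/mol, which counts as about the same. Enthalpy comes next, and here we have a 3.9 kcal/mol barrier in enthalpy above the reactant at its lowest located minimum at ωB97M-V/def2-TZVP//B3LYP-D3(BJ)/def2-SVP in the gas phase. On to free energy, where the board gets a 5.5 kcal/mol barrier in free energy (harmonic, 1 atm) above the reactant at its lowest located minimum at ωB97M-V/def2-TZVP//B3LYP-D3(BJ)/def2-SVP in the gas phase. Going from electronic energy to free energy (harmonic, 1 atm) at B3LYP-D3(BJ)/def2-SVP in the gas phase moves the barrier, counted from the reactant at its lowest located minimum, by 0.6 kcal/mol, which counts as about the same. Treating the low modes separately, we reach a 5.2 kcal/mol barrier in free energy (low modes after Grimme, 1 atm) above the reactant at its lowest located minimum at ωB97M-V/def2-TZVP//B3LYP-D3(BJ)/def2-SVP in the gas phase. Going from electronic energy to free energy (low modes after Grimme, 1 atm) at B3LYP-D3(BJ)/def2-SVP in the gas phase moves the barrier, counted from the reactant at its lowest located minimum, by 0.3 kcal/mol, which counts as about the same. Then we change the standard state and note a 5.5 kcal/mol barrier in free energy (harmonic, 1 M) above the reactant at its lowest located minimum at ωB97M-V/def2-TZVP//B3LYP-D3(BJ)/def2-SVP in the gas phase. Both changes at once leave us with a 5.2 kcal/mol barrier in free energy (low modes after Grimme, 1 M) above the reactant at its lowest located minimum at ωB97M-V/def2-TZVP//B3LYP-D3(BJ)/def2-SVP in the gas phase.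

Where does the step lead? The path ends with a reaction energy in electronic energy between the minima at the two ends of the path at ωB97M-V/def2-TZVP//B3LYP-D3(BJ)/def2-SVP in the gas phase that comes to -42.0 kcal/mol. We also note a reaction energy in electronic energy between the minima at the two ends of the path at B3LYP-D3(BJ)/def2-SVP in the gas phase that comes to -32.9 kcal/mol.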